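`Fc1c(F)c(F)c([C:8]#[N+:9][S-:4])c(F)c1F.CS[CH:6]=[CH2:5]>>CS[C@@H:6]1[C:8](c2c(F)c(F)c(F)c(F)c2F)=[N:9][S:4][CH2:5]1`

`Fc1ccccc1[C:8]#[N+:9][S-:4].CS[CH:6]=[CH2:5]>>CS[C@@H:6]1[C:8](c2ccccc2F)=[N:9][S:4][CH2:5]1`

The two reactions drawn here belong to one class: read from left to right, each is a 1,3-dipolar cycloaddition of a nitrile sulfide to an alkene.

The single change between the two structures is the aromatic ring on C8. The pentafluorophenyl member has fluorine on all five ring carbons that are free to carry it. The 2-fluorophenyl member has one fluorine, on a ring carbon next to the carbon joined to C8, and hydrogen on the other four. In both members this ring stands directly on C8, an atom at which a new bond forms. Everything else in the two drawings is identical.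

Each nitrile sulfide is a straight-drawn chain of three atoms: C8 triply bonded to N9, which carries the positive charge, and N9 singly bonded to S4, which carries the negative charge. The partner in both reactions is a small alkene, with a methylsulfanyl group on C6 and a bare methylene end at C5.

Two bonds form, C8-C6 and S4-C5, and the drawing shows none breaking outright. C8-N9 drops to a double bond, and C6-C5 drops to a single bond. Each product is a five-membered ring of C8, N9, S4, C5 and C6, with the formal charges gone. The aromatic ring stays on C8, and the methylsulfanyl group stays on C6, next to the ring methylene C5.

A barrier means, for both members, the height above the separated molecules; the geometries come from B3LYP-D3(BJ)/def2-SVP for both levels; which barrier is the lower is said only for gaps over 1.0 kcal/mol; the numbers compared are electronic energies in the gas phase.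

At B3LYP-D3(BJ)/def2-SVP one finds a barrier of 4.3 kcal/mol for the pentafluorophenyl member and of 6.1 kcal/mol for the 2-fluorophenyl member; the pentafluorophenyl member's is the lower by 1.8 kcal/mol.

The pentafluorophenyl member comes to a barrier of 8.3 kcal/mol at ωB97M-V/def2-TZVP, the 2-fluorophenyl member to one of 10.9 kcal/mol; the gap is 2.6 kcal/mol, and the lower barrier is the pentafluorophenyl member's.

The change from B3LYP-D3(BJ)/def2-SVP to ωB97M-V/def2-TZVP moves the pentafluorophenyl member's barrier by +4.0 kcal/mol and the 2-fluorophenyl member's by +4.8 kcal/mol; taken as the 2-fluorophenyl member's barrier less the pentafluorophenyl member's, the gap is +1.8 kcal/mol at B3LYP-D3(BJ)/def2-SVP and +2.6 kcal/mol at ωB97M-V/def2-TZVP, a move of 0.8 kcal/mol.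

With 522 pairs of 364 reactions of this class counted, a single barrier moves by a median of 5.1 kcal/mol, the gap of a pair by a median of 0.4 kcal/mol, signs left aside; eight of ten gaps keep within 0.8 kcal/mol; among the 284 pairs with a called gap at B3LYP-D3(BJ)/def2-SVP the order is the same at ωB97M-V/def2-TZVP for 243, the other way round for none and too close to call for 41; this pair is one of those counted.

When a further pair of the class is taken up, carry the gap over from B3LYP-D3(BJ)/def2-SVP to ωB97M-V/def2-TZVP unchanged and allow 0.8 kcal/mol, which covers eight cases of ten; against a gap's 0.4 kcal/mol, a barrier's own median move is 5.1 kcal/mol: twice as much or more; how true either level is lies outside these numbers.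

For this pair the gap's move is 0.8 kcal/mol: within the 0.8 kcal/mol of eight in ten; the order of the two holds, with the pentafluorophenyl member the lower at B3LYP-D3(BJ)/def2-SVP as at ωB97M-V/def2-TZVP.

How often such an estimate holds was counted on some computed cases of the class; for further cases it may hold less often.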